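`COC(=O)c1ccc([C:1]#[N+:3][CH-:5][C:7](OC)=[CH2:4])cc1`

Start with what hangs on the chain. C1 carries a benzene ring with an ester group in the para position, C5 carries one hydrogen, C7 carries a methoxy group, and C4 is a bare methylene end. The step as drawn is `COC(=O)c1ccc([C:1]#[N+:3][CH-:5][C:7](OC)=[CH2:4])cc1>>COC(=O)c1ccc([C:1]2=[N:3][CH:5]=[C:7](OC)[CH2:4]2)cc1`. As drawn, from left to right, this step is a 1,5-electrocyclisation of a C-vinyl nitrile ylide.

Reading the two sides against each other gives the job list. The reactant has a formal plus on N3 and a formal minus on C5, and the product has neither. One new bond is needed: C1-C4 forms. The product holds a five-membered ring. C7-C4 drops to a single bond and C5-C7 rises to a double bond, while C1-N3 is drawn triple on the left and double on the right. Nothing is drawn as breaking.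

That leaves practical questions. How close are the two ring-closing carbons at the transition state, and how much of the new bond is there? What happens to the bonds around the chain? Does charge shift on those two carbons? How high is the climb, and where does the step end?

By bond order is meant the Wiberg bond order in the IAO basis, by charge the IAO charge, at B3LYP-D3(BJ)/def2-SVP. The optimised transition state has C1-C4 at 2.44 Å at the transition state, and the path ends with C1-C4 at 1.51 Å at the product end of the path. The new bond stands at a bond order of 0.29 for C1-C4 at the transition state. In the calculation, C1-C4 has made 25% of its change in bond order. The bonds of the old chain show a bond order of 1.50 for C7-C4, a bond order of 1.23 for C5-C7 and a bond order of 1.85 for C1-N3. The link between C5 and N3, drawn single on both sides, comes out with a bond order of 1.43 for C5-N3. This is an early transition state, and along the path the bonds change in one stage.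

Now the charges on the two joining carbons. The aryl-bearing carbon has -0.03 e on C1 at the reactant end of the path and 0.04 e on C1 at the transition state. The methylene end has -0.42 e on C4 at the reactant end of the path and -0.42 e on C4 at the transition state.

Then the energy, which is what decides whether I care. The level is ωB97M-V/def2-TZVP//B3LYP-D3(BJ)/def2-SVP in the gas phase, the energies are given in free energy (harmonic, 1 atm) and a barrier is counted from the reactant at its lowest located minimum, unless something else is named. The climb comes out as a 12.1 kcal/mol barrier at ωB97M-V/def2-TZVP//B3LYP-D3(BJ)/def2-SVP in the gas phase, in free energy (harmonic, 1 atm), above the reactant at its lowest located minimum. The step closes with a reaction energy of -45.6 kcal/mol at ωB97M-V/def2-TZVP//B3LYP-D3(BJ)/def2-SVP in the gas phase, in free energy (harmonic, 1 atm), between the reactant and the product, each at its lowest located minimum.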